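`CC/[CH:9]=[CH:5]/C(=[OH+])/[CH:7]=[CH:6]/C(F)(F)F`

Five bonds have to change, C9-C6, C9-C5, C7-C6, the carbon-oxygen bond and the bond from the carbonyl carbon to C7, and the reaction as drawn is `CC/[CH:9]=[CH:5]/C(=[OH+])/[CH:7]=[CH:6]/C(F)(F)F>>CC[C@@H:9]1[CH+:5]C(O)=[CH:7][C@H:6]1C(F)(F)F`.

As drawn, from left to right, this step is a Nazarov cyclisation.

The reactant is a cation. Its central carbon carries a protonated carbonyl group, drawn with a double bond to an oxygen that holds one hydrogen and the positive charge. Two alkenyl arms hang on that central carbon. In one arm, C5 is bonded to the central carbon and double-bonded to C9, and C9 carries an ethyl group and one hydrogen. In the other arm, C7 is bonded to the central carbon and double-bonded to C6, and C6 carries a trifluoromethyl group and one hydrogen. C5 and C7 each bear one hydrogen. The chain C9, C5, central carbon, C7, C6 is five carbons long and open, with C9 and C6 at its two ends and no bond between them.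

C9-C6 forms, and it is the one bond that forms; nothing breaks. C9-C5 drops to a single bond, and C7-C6 drops to a single bond.

The product is a five-membered carbocycle, closed by the new bond between C9 and C6. Both of these carbons are drawn as stereocentres, C9 bearing the ethyl group and C6 the trifluoromethyl group, each with its one hydrogen. The positive charge is now drawn on C5, and the oxygen is a hydroxyl group on the central carbon, which has a double bond to C7.

In this class one molecule passes through the saddle point; level, geometries and harmonic frequencies: B3LYP-D3(BJ)/def2-SVP, gas phase; both barriers count from the reactant at its lowest located minimum. Vibrations keep half a quantum each even at absolute zero: the zero-point energy; its change on the way to the saddle point goes into the barrier. This reaction's barrier: 22.6 kcal/mol in electronic energy, 21.7 kcal/mol with zero-point energy; the correction is -0.9 kcal/mol. Four in five of 133 counted reactions of the class show a correction from -1.0 kcal/mol to -0.5 kcal/mol, median -0.8 kcal/mol. Among these reactions a correction of -0.8 kcal/mol brought the electronic barrier to the one with zero-point energy, within a margin of 0.3 kcal/mol, in at least four cases in five. Here: 21.8 kcal/mol with the median correction, 21.7 kcal/mol by the calculation: 0.1 kcal/mol apart, inside the margin.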